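Start with what hangs on the reacting atoms. In `O[CH:3]=[CH2:2]` the hydroxyl group sits on C3, and C2 is the free methylene end of the double bond. In `N#C[C:4]1([CH3:1])O[CH2:8]1` the three-membered ring is made of C4, the ring oxygen and the methylene carbon C8. C4 also carries the cyano group and the methyl group C1, one of whose hydrogens is H1.

The product `N#C[C:4](O[CH2:8][CH:3](O)[CH3:2])=[CH2:1]` tells which bonds have to change. C3-C8 forms and C2-H1 forms. C8-C4 breaks, which opens the small ring at its carbon-carbon bond and leaves the oxygen as a bridge between C4 and C8. C1-H1 breaks. C4-C1 rises to a double bond, and C3-C2 drops to a single bond. At the saddle point the reacting atoms C1, H1, C2, C3, C8 and C4 form a ring of six atoms.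

All structures, the saddle point and the minima on both sides, were optimised at B3LYP-D3(BJ)/def2-SVP in the gas phase; each further level is a single point on those structures. How high is the climb for a step that asks this of two closed-shell molecules? And by how much does the answer depend on the level that is named beside it?

A word on conventions comes before any energy: unless something else is named, an energy here is an electronic energy at B3LYP-D3(BJ)/def2-SVP in the gas phase, and a barrier is counted from the separated molecules.

The dispersion term can be taken out by itself: at B3LYP-D3(BJ)/def2-SVP, in electronic energy, the D3(BJ) dispersion term lowers the barrier, counted from the separated molecules, by 7.2 kcal/mol. Next comes a different level on the same structures: set against B3LYP-D3(BJ)/def2-SVP, M06-2X/def2-TZVP//B3LYP-D3(BJ)/def2-SVP raises the barrier, counted from the separated molecules, by 9.7 kcal/mol, both in electronic energy in the gas phase. For the remaining level, set against B3LYP-D3(BJ)/def2-SVP, ωB97M-V/def2-TZVP//B3LYP-D3(BJ)/def2-SVP raises the barrier, counted from the separated molecules, by 11.1 kcal/mol, both in electronic energy in the gas phase.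

Now the barriers themselves, as a chemist quoting them has to give them, each with its level attached: keeping the structures of the saddle point and of the minima on both sides as B3LYP-D3(BJ)/def2-SVP gave them, the barrier in electronic energy above the separated molecules in the gas phase is 55.5 kcal/mol at B3LYP-D3(BJ)/def2-SVP, 62.6 kcal/mol at B3LYP/def2-SVP, 65.1 kcal/mol at M06-2X/def2-TZVP and 66.6 kcal/mol at ωB97M-V/def2-TZVP.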